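Let us put the two molecules on the board, `O=[C:2]=[C:4](Cl)Cl` and `[CH:8]#[C:1]C`, and begin with what both paths share. The partner with the carbonyl group has its carbonyl carbon at C2 and carries its two chlorines on the neighbouring carbon, C4. The alkyne has a methyl group on C1 and a hydrogen on C8. Each path makes two new carbon-carbon bonds, one from C4 and one from C2, and each ends in a four-membered ring of carbons. In both, C4-C2 drops to a single bond, the oxygen stays on C2 as a carbonyl group, and the triple bond of the alkyne ends up as the double bond of the ring.

The fork lies in which end of the alkyne goes where. On one path C2 joins the substituted carbon, C1, and C4 joins C8. On the other, C2 joins the unsubstituted carbon, C8, and C4 joins C1. In `CC1=CC(Cl)(Cl)C1=O` the carbon with the methyl group is bonded to the carbonyl carbon; in `CC1=CC(=O)C1(Cl)Cl` it is bonded to the carbon with the two chlorines.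

Three questions stand open for us. How far has each new bond come at each transition state? How high is each barrier from the shared starting point? And in what do the two transition states differ?

We take the substituted carbon to carbonyl carbon path, `O=[C:2]=[C:4](Cl)Cl.C[C:1]#[CH:8]>>C[C:1]1=[CH:8][C:4](Cl)(Cl)[C:2]1=O`, and walk it up to its saddle point. To talk about how far a bond has moved we need a yardstick: by bond order is meant the Wiberg bond order in the IAO basis, at B3LYP-D3(BJ)/def2-SVP. We look at the new bond on the carbonyl carbon. C2-C1 has made 57% of its change in bond order at the transition state of the substituted carbon to carbonyl carbon path. Then the new bond on C4: C4-C8 has made 17% of its change in bond order. On average the two forming bonds stand at 37% of their change in bond order.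

Now this saddle point needs a height, and with it a convention. Unless something else is named, an energy here is an electronic energy at ωB97M-V/def2-TZVP on geometries from B3LYP-D3(BJ)/def2-SVP in the gas phase, and a barrier is counted from the separated molecules. The calculation gives this path a barrier of 13.5 kcal/mol in electronic energy above the separated molecules at B3LYP-D3(BJ)/def2-SVP in the gas phase on the substituted carbon to carbonyl carbon path.

We go back to the fork and take the other branch, `O=[C:2]=[C:4](Cl)Cl.C[C:1]#[CH:8]>>C[C:1]1=[CH:8][C:2](=O)[C:4]1(Cl)Cl`. Again we ask about the bond on the carbonyl carbon. C2-C8 has made 47% of its change in bond order at the transition state of the unsubstituted carbon to carbonyl carbon path. And on C4, C4-C1 has made 9% of its change in bond order. On average the two forming bonds stand at 28% of their change in bond order. The optimised saddle point on this branch comes with a barrier of 9.2 kcal/mol in electronic energy above the separated molecules at B3LYP-D3(BJ)/def2-SVP in the gas phase on the unsubstituted carbon to carbonyl carbon path.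

How do the two branches stand against each other from the common zero? Going from the unsubstituted carbon to carbonyl carbon path to the substituted carbon to carbonyl carbon path raises the barrier in electronic energy above the separated molecules at ωB97M-V/def2-TZVP//B3LYP-D3(BJ)/def2-SVP in the gas phase by 4.5 kcal/mol, from 15.4 kcal/mol to 19.9 kcal/mol. In the calculation, the unsubstituted carbon to carbonyl carbon path is favoured over the substituted carbon to carbonyl carbon path, of the paths computed.

Now we set the two saddle points side by side, one question at a time. How far have the forming bonds come on each path? The mean share of their change in bond order that the two forming bonds have made at the transition state of the unsubstituted carbon to carbonyl carbon path, 28%, is smaller than that at the transition state of the substituted carbon to carbonyl carbon path, 37%. Where do the saddle points lie along their paths? The transition state is early in both paths. Which new bond has come further on each path? C2-C1 is further along than C4-C8 at the transition state of the substituted carbon to carbonyl carbon path, and C2-C8 is further along than C4-C1 at the transition state of the unsubstituted carbon to carbonyl carbon path. And how evenly do the two forming bonds move at each saddle point? The synchronicity at the transition state of the substituted carbon to carbonyl carbon path, 0.45, is larger than that at the transition state of the unsubstituted carbon to carbonyl carbon path, 0.33.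

That leaves the far side of the board, the two rings themselves. How do they compare? The reaction energy in electronic energy between the separate, relaxed molecules of the two sides at ωB97M-V/def2-TZVP//B3LYP-D3(BJ)/def2-SVP in the gas phase on the substituted carbon to carbonyl carbon path, -55.0 kcal/mol, is higher than that on the unsubstituted carbon to carbonyl carbon path, -56.8 kcal/mol.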